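Look at what sits around the reacting atoms in `CCO[C:7](=[CH2:8])[CH2:4][S@+:6](C)[CH-:5]C(=O)OC>>CCO[C:7]([CH2:8][C@@H:5](C(=O)OC)[S:6]C)=[CH2:4]`. C5 carries a negative formal charge and bears an ester group. Its neighbour S6 carries a positive formal charge and bears a methyl group. S6 is tied to C4, and C4 is joined to C7, which bears an ethoxy group and a double bond to the methylene end C8. Which bonds must change? C8-C5 forms, C4-S6 breaks, C8-C7 drops to a single bond and C7-C4 rises to a double bond. In the product, S6 and C5 carry no formal charge.

The step drawn here, read from left to right, is a [2,3]-sigmatropic rearrangement of an allylic sulfonium or ammonium ylide.

What would you forecast from the structures alone? The forecaster reasoned that the ester on C5 would stabilise the ylide charge and raise the barrier somewhat. It reasoned that the ethoxy group on C7 would make C8 a weaker acceptor and would also ease the shift of the double bond. The forecaster assumed that these two effects would roughly offset. The forecaster also expected energy to be released by trading a carbon-sulfur bond for a carbon-carbon bond and by removing the separated charges.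

Now for the energies. What follows is electronic energy at ωB97M-V/def2-TZVP on geometries from B3LYP-D3(BJ)/def2-SVP in the gas phase, with each barrier counted from the reactant at its lowest located minimum, wherever nothing else is named.

How high is the climb? The calculation gives a barrier that comes to 17.5 kcal/mol above the reactant at its lowest located minimum, in electronic energy at ωB97M-V/def2-TZVP//B3LYP-D3(BJ)/def2-SVP in the gas phase. The blind forecast of 18.0 kcal/mol for the barrier in electronic energy above the reactant at its lowest located minimum at ωB97M-V/def2-TZVP//B3LYP-D3(BJ)/def2-SVP in the gas phase came out 0.5 kcal/mol too high, which counts as a hit.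

But which kind of energy do you mean by "the barrier"? Zero-point energy comes first, with a barrier that comes to 16.7 kcal/mol above the reactant at its lowest located minimum, in electronic energy with zero-point energy at ωB97M-V/def2-TZVP//B3LYP-D3(BJ)/def2-SVP in the gas phase. Enthalpy is the next stop, and there you find a barrier that comes to 16.4 kcal/mol above the reactant at its lowest located minimum, in enthalpy at ωB97M-V/def2-TZVP//B3LYP-D3(BJ)/def2-SVP in the gas phase. For free energy, you read a barrier that comes to 17.2 kcal/mol above the reactant at its lowest located minimum, in free energy (harmonic, 1 atm) at ωB97M-V/def2-TZVP//B3LYP-D3(BJ)/def2-SVP in the gas phase.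

What does the treatment of low modes after Grimme do? It gives each vibration an entropy between that of a harmonic oscillator and that of a free rotor, the softer the vibration the closer to the rotor. With that treatment you get a barrier that comes to 17.0 kcal/mol above the reactant at its lowest located minimum, in free energy (low modes after Grimme, 1 atm) at ωB97M-V/def2-TZVP//B3LYP-D3(BJ)/def2-SVP in the gas phase.

And the standard state? The harmonic treatment shows a barrier that comes to 17.2 kcal/mol above the reactant at its lowest located minimum, in free energy (harmonic, 1 M) at ωB97M-V/def2-TZVP//B3LYP-D3(BJ)/def2-SVP in the gas phase. The treatment after Grimme shows a barrier that comes to 17.0 kcal/mol above the reactant at its lowest located minimum, in free energy (low modes after Grimme, 1 M) at ωB97M-V/def2-TZVP//B3LYP-D3(BJ)/def2-SVP in the gas phase.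

Where does the step lead? The path ends with a reaction energy that comes to -29.4 kcal/mol between the minima at the two ends of the path, in electronic energy at ωB97M-V/def2-TZVP//B3LYP-D3(BJ)/def2-SVP in the gas phase. The step also shows a reaction energy that comes to -31.5 kcal/mol between the minima at the two ends of the path, in electronic energy at B3LYP-D3(BJ)/def2-SVP in the gas phase. The calculation adds a reaction energy that comes to -36.7 kcal/mol between the reactant and the product, each at its lowest located minimum, in electronic energy at ωB97M-V/def2-TZVP//B3LYP-D3(BJ)/def2-SVP in the gas phase. The blind forecast of -33.0 kcal/mol for the reaction energy in electronic energy between the reactant and the product, each at its lowest located minimum at ωB97M-V/def2-TZVP//B3LYP-D3(BJ)/def2-SVP in the gas phase came out 3.7 kcal/mol too high.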